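Two bonds have to be made in `[CH:9]#[N+:8][S-:7].N#CC/[N:3]=[CH:4]/c1ccccc1>>N#CC[N:3]1[S:7][N:8]=[CH:9][C@@H:4]1c1ccccc1`: C9-C4 and S7-N3, and none has to be broken outright. As drawn, from left to right, this step is a 1,3-dipolar cycloaddition of a nitrile sulfide to an imine. This way round is one of two ways in which these two partners could add; calculation alone does not settle which way such partners take in an experiment. The nitrile sulfide is an open chain of three heavy atoms: C9 carries one hydrogen and is triply bonded to N8, which bears the formal positive charge, and N8 is singly bonded to S7, which bears the formal negative charge. The imine has a double bond between N3 and C4. On N3 sits a cyanomethyl group, a methylene joined to a cyano group; on C4 sit one hydrogen and a phenyl ring. The cyanomethyl and phenyl groups are drawn trans across that double bond. The product is a neutral five-membered ring of N3, S7, N8, C9 and C4, in which the formal charges of the nitrile sulfide are absent. C4-N3 drops to a single bond. C9-N8, drawn triple on the left, is drawn double on the right. N3 now has three single bonds, to the methylene, C4 and S7. C4 bears four different substituents and is drawn as a stereocentre with a defined configuration. A reaction energy is the difference between the separate, relaxed molecules of the two sides; the geometries come from B3LYP-D3(BJ)/def2-SVP and stay the same at both levels; the energies are electronic, in the gas phase. At B3LYP-D3(BJ)/def2-SVP this step's reaction energy is -24.6 kcal/mol; at ωB97M-V/def2-TZVP it is -33.4 kcal/mol, a shift of -8.8 kcal/mol. For this class (69 counted steps), the shift has a median of -5.4 kcal/mol, eight of ten from -6.8 kcal/mol to -4.4 kcal/mol; not among those counted, this step lies under that span. Given a further step of the class, the class's rule gives its reaction energy at ωB97M-V/def2-TZVP as the one at B3LYP-D3(BJ)/def2-SVP less 5.4 kcal/mol, give or take 1.4 kcal/mol, as far as that span reaches from the median; such a margin covers the move from one level to the other and says nothing of the error left at the second. Applied to this step, the rule turns -24.6 kcal/mol into -30.0 kcal/mol (less 5.4 kcal/mol); the calculation at ωB97M-V/def2-TZVP has -33.4 kcal/mol, a gap of 3.4 kcal/mol, outside the margin.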